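Let us put the reactant on the board, `c1n[n:6]([CH3:4])[c:8](=[O:9])o1`, and read what sits where. It is a five-membered ring. N6 carries the methyl carbon C4 and is bonded to the ring carbon C8. C8 bears the exocyclic oxygen O9 and is also bonded to the ring oxygen, which the second labelling, `C[n:6]1n[cH:5][o:2][c:8]1=O`, calls O2. On the other side of O2 sits C5, a ring carbon with one hydrogen, and between C5 and N6 lies the second ring nitrogen.

From here we draw a fork. In channel 1, `c1n[n:6]([CH3:4])[c:8](=[O:9])o1>>c1n[n:6][c:8]([O:9][CH3:4])o1`, the methyl group changes its seat: C4-N6 breaks and C4-O9 forms, and the product is a methoxy-substituted ring, `COc1nnco1`. In channel 2, `C[n:6]1n[cH:5][o:2][c:8]1=O>>C[N:6]1N=[CH:5]1.O=[C:8]=[O:2]`, the ring comes apart: C5-O2 breaks, N6-C8 breaks, and N6-C5 forms, which gives a three-membered ring beside carbon dioxide. In each channel the reacting atoms form a ring of four atoms at the saddle point.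

What would one say from the drawings alone? The forecaster reasoned that a methyl group is a poor migrating group for the shift in channel 1. It thought that the methoxy product would be comfortable, so the barrier should reflect the intrinsic price of the bridged arrangement. For channel 2 the forecaster argued that carbon dioxide would help as a stable leaving fragment, but that the three-membered partner should be badly destabilised. It reasoned that the transition state would carry much of that burden while two strong bonds break. The forecaster expected that channel 1 would have the lower barrier, by a clear gap.

For the bookkeeping, energies are given in electronic energy at ωB97X-D3/def2-TZVP in the gas phase, unless something else is named, and a barrier is counted from the reactant as the data set optimised it. The energies at ωB97X-D3/def2-TZVP are those of the data set of Grambow, Pattanaik and Green; the set checked for each saddle point that the motion of the imaginary mode fits the bonds that change and reports no path followed down from any of them; bond orders, charges and any energy named at B3LYP-D3(BJ)/def2-SVP are ours, on the data set's geometries. On which of the two barriers stands where: the blind forecast that channel 1 would have the lower barrier holds: the barrier in electronic energy at ωB97X-D3/def2-TZVP in the gas phase (above the reactant as the data set optimised it) on channel 2, 88.4 kcal/mol, is higher than that on channel 1, 87.2 kcal/mol. As for the size of the gap, the blind forecast of 8.0 kcal/mol for the gap by which channel 1 would lie below the other, both barriers taken in electronic energy at ωB97X-D3/def2-TZVP in the gas phase (above the reactant as the data set optimised it), came out 6.8 kcal/mol too large.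

Now we look at each saddle point in turn, and we note that bond orders are Wiberg bond orders in the IAO basis, at B3LYP-D3(BJ)/def2-SVP on the data set's geometries. The optimised structure for the methyl shift shows lengths of 2.14 Å for C4-O9 and 2.21 Å for C4-N6 at the transition state of channel 1. On how far each has changed: C4-O9 stands at 39% of its change in bond order, and C4-N6 stands at 61% of its change in bond order. Setting the two side by side, at the transition state of channel 1, C4-O9 is less advanced than C4-N6. Overall, the transition state of channel 1 is central.

For the extrusion, the calculation finds lengths of 1.68 Å for N6-C5 and 1.51 Å for C5-O2 and 1.41 Å for N6-C8 at the transition state of channel 2. In bond order, N6-C5 stands at 45% of its change in bond order, C5-O2 stands at 31% of its change in bond order, and N6-C8 stands at 15% of its change in bond order. For the two bonds at N6, N6-C5 is further along than N6-C8 at the transition state of channel 2. As a whole, the transition state of channel 2 is early.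

What about the two product sides? There, the reaction energy in electronic energy at ωB97X-D3/def2-TZVP in the gas phase (between the two sides as the data set optimised them) on channel 1, 24.3 kcal/mol, is lower than that on channel 2, 50.7 kcal/mol.

Finally the barriers from the common zero: the barrier in electronic energy at ωB97X-D3/def2-TZVP in the gas phase (above the reactant as the data set optimised it) of channel 2 lies 1.2 kcal/mol above that of channel 1. No winner is named among these channels: the data set holds further channels from this reactant that are not told here.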